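What catches the eye on seeing the two structures is a chain of six atoms, running from the vinyl carbon that bears chlorine through oxygen to the alkyne end: `Cl/[CH:3]=[CH:6]\[O:1][CH2:7][C:5]#[CH:8]>>Cl[C@H:3]([CH:8]=[C:5]=[CH2:7])[CH:6]=[O:1]`. The step drawn here, read from left to right, is a propargyl Claisen-type [3,3]-sigmatropic rearrangement to an allene. On the left, C3 carries the chlorine and is double-bonded to C6, C6 is joined to O1, O1 to C7 and C7 to C5, and C5 is triple-bonded to C8. On the right, C3-C8 is a new bond and O1-C7 is lost. C6-O1 rises to a double bond, as does C7-C5, and C3-C6 drops to a single bond. C5-C8, triple on the left, is a double bond on the right, the centre of an allene that ends at C7.

The forecaster pictured one motion through a cyclic transition state of six atoms: C3, C6, O1, C7, C5 and C8. The forecaster reasoned that no charges or radicals would need to be localized. It expected a barrier of the usual size for thermal six-electron shifts of aliphatic ethers, lowered somewhat by a driving force. The forecaster argued that the change of the triple bond into an allene and the new carbonyl bond would supply that exothermic drive. The chlorine on C3 was thought to be a weak perturbation of the barrier. The forecaster judged that the approach of a vinyl carbon to a linear alkyne end would keep the forming bond long. It expected C3-C8 to stay clearly longer than O1-C7 at the transition state, and it guessed a distance for each. The forecaster reasoned that the carbon-oxygen bond should have covered a larger share of its change than the new carbon-carbon bond. The forecaster concluded that the transition state should stand in the middle of the path.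

The energies of the step come next: energies are given in electronic energy at ωB97X-D/def2-TZVP//B3LYP-D3(BJ)/def2-SVP in the gas phase, unless something else is named, and a barrier is counted from the minimum at the reactant end of the path. For the climb out of the vinyl ether, the calculation gives a 32.7 kcal/mol barrier in electronic energy above the minimum at the reactant end of the path at ωB97X-D/def2-TZVP//B3LYP-D3(BJ)/def2-SVP in the gas phase. The blind forecast of 29.0 kcal/mol for the barrier in electronic energy above the minimum at the reactant end of the path at ωB97X-D/def2-TZVP//B3LYP-D3(BJ)/def2-SVP in the gas phase was 3.7 kcal/mol too low. Over the whole step it has a -24.3 kcal/mol reaction energy in electronic energy between the minima at the two ends of the path at ωB97X-D/def2-TZVP//B3LYP-D3(BJ)/def2-SVP in the gas phase.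

The path runs in one stage, through a saddle point with a single imaginary frequency of 470i cm-1. C3-C8 makes up 54% of the stretching of the two forming and breaking bonds in the imaginary mode, and O1-C7 makes up 46% of the stretching of the two forming and breaking bonds in the imaginary mode. The optimised structure has the new bond as C3-C8 at 2.30 Å at the transition state. The forecast of 2.28 Å for C3-C8 was 0.02 Å too short, which counts as a hit. The bond to oxygen starts as O1-C7 at 1.43 Å at the reactant end of the path and stands as O1-C7 at 1.89 Å at the transition state. The forecast of 1.97 Å for O1-C7 was 0.08 Å too long, which counts as a hit.

How far each bond has come is a question of bond order: by bond order is meant the Wiberg bond order in the IAO basis, by charge the IAO charge, at B3LYP-D3(BJ)/def2-SVP. The two bonds at the centre of the change appear as C3-C8 with a bond order of 0.29 at the transition state and O1-C7 with a bond order of 0.45. Around the ring stand C6-O1 with a bond order of 1.40 and C7-C5 with a bond order of 1.39. Beside them come C3-C6 with a bond order of 1.47 and C5-C8 with a bond order of 2.46. C3-C8 has made 29% of its change in bond order, and O1-C7 has made 51% of its change in bond order. At the transition state, C3-C8 is less advanced than O1-C7. The two forming and breaking bonds have made 40% of their change in bond order on average at the transition state. The blind forecast that the transition state would be central does not hold: this is an early transition state.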